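Bonds to make in `CC(C)[N-:3]/[N+:9](C)=[N:1]/C.[CH:7]#[CH:6]>>CC(C)[N:3]1[N:9](C)[N:1](C)[CH:7]=[CH:6]1`: N1-C7 and N3-C6, with none drawn as breaking outright. The step drawn here, read from left to right, is a 1,3-dipolar cycloaddition of an azimine to an alkyne.

Left side, two molecules. The first, `C/[N:1]=[N+:9](\C)[N-:3]C(C)C`, is an open chain of three nitrogens, N3, N9 and N1, drawn with a formal negative charge on N3 and a formal positive charge on the central N9. The drawn double bond of that chain is N1-N9. The two ends of the chain are unlike as drawn: an isopropyl group sits on N3 and a methyl group on N1. The central N9 carries a methyl group of its own. The second molecule, `[CH:7]#[CH:6]`, is acetylene, with C7 and C6 joined by a triple bond and one hydrogen on each carbon. C7 and C6 are equivalent as drawn, so pairing N1 with C6 in place of C7 gives the same product.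

Right side, one molecule: `CC(C)[N:3]1[CH:6]=[CH:7][N:1](C)[N:9]1C`, a ring of five atoms running N3, N9, N1, C7, C6. N1-C7 is one new bond, and N3-C6 is the other, which closes the ring. N1-N9 drops to a single bond. C7-C6 drops to a double bond. Each of the three ring nitrogens ends up with three single bonds and no formal charge.

Energies, geometries and harmonic frequencies alike come from B3LYP-D3(BJ)/def2-SVP, gas phase; the class is one in which two molecules become one; each reaction energy is the difference between the separate, relaxed molecules of the two sides: what the product side has, less what the reactant side has; 298.15 K, every species an ideal gas at 1 atm. In electronic energy the reaction energy is -57.0 kcal/mol, in free energy -41.3 kcal/mol: this step's correction comes to +15.7 kcal/mol. +12.6 kcal/mol is the entropy term by itself: two freely moving molecules have become one, which trades translation and rotation for vibration; beside the entropy term stands +3.1 kcal/mol of zero-point energy and thermal enthalpy. Over all 22,021 computed steps in which two molecules become one, whatever their class, none larger than 28 non-hydrogen atoms, the median of the corrections is +18.1 kcal/mol and four in five fall between +16.1 kcal/mol and +19.7 kcal/mol; for a similar step of a class not counted here: add 18.1 kcal/mol to its electronic reaction energy; margin 2.0 kcal/mol. The margin is too narrow for some kinds of joining, though, whose correction is only about 15 kcal/mol. In this class by itself 413 steps are counted: a median correction of +17.3 kcal/mol, with four in five from +15.5 kcal/mol to +18.9 kcal/mol; this step lies inside that range. The class's rule gives a further step's reaction energy in free energy as its electronic reaction energy plus 17.3 kcal/mol, give or take 1.8 kcal/mol (how far that range reaches from its median); the margins told here describe the correction's spread, not the reaction energy's accuracy. For this step the count of molecules alone leads to -38.9 kcal/mol, the calculation to -41.3 kcal/mol: a gap of 2.4 kcal/mol, outside the count's margin of 2.0 kcal/mol. Worked with the class's median, -57.0 kcal/mol plus 17.3 kcal/mol comes to -39.7 kcal/mol, 1.6 kcal/mol from the computed -41.3 kcal/mol, inside the class's margin of 1.8 kcal/mol; here the class's rule comes nearer.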